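In `C[N+:8](=[CH2:6])[N-:5]C(=O)C(F)(F)F.COC(=O)O[CH:3]=[CH2:9]>>COC(=O)O[C@@H:3]1[CH2:6][N:8](C)[N:5](C(=O)C(F)(F)F)[CH2:9]1`, N5 carries a trifluoroacetyl group and N8 a methyl group, while C6 is a methylene end. C3 carries the methoxycarbonyloxy group, and C9 is the other methylene end.

As drawn, from left to right, this step is a 1,3-dipolar cycloaddition of an azomethine imine to an alkene.

Which bonds change? C6-C3 forms and N5-C9 forms, while C6-N8 drops to a single bond and C3-C9 drops to a single bond. The product holds a ring of five atoms.

What would the structures lead one to expect? The forecaster reasoned that the trifluoroacetyl group should lower the empty orbital of the dipole. It expected the carbonate oxygen to raise the filled orbital of the alkene. The forecaster concluded that this match should bring the barrier somewhat below that of an unactivated pair. The forecaster reasoned that two sigma bonds in place of two pi bonds should make the step strongly downhill. The forecaster expected the loss of the delocalised charge on the dipole and of the oxygen conjugation in the alkene to temper that release.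

How high is the barrier? Energies are given in electronic energy at ωB97M-V/def2-TZVP//B3LYP-D3(BJ)/def2-SVP in the gas phase and a barrier is counted from the separated molecules, unless something else is named. The calculation gives a barrier that comes to 11.5 kcal/mol above the separated molecules, in electronic energy at ωB97M-V/def2-TZVP//B3LYP-D3(BJ)/def2-SVP in the gas phase. The blind forecast of 15.0 kcal/mol for the barrier in electronic energy above the separated molecules at ωB97M-V/def2-TZVP//B3LYP-D3(BJ)/def2-SVP in the gas phase was 3.5 kcal/mol too high.

What happens to that figure as the kind of energy changes? Zero-point energy is the vibrational energy that a molecule keeps even at its lowest level. That term brings a barrier that comes to 12.9 kcal/mol above the separated molecules, in electronic energy with zero-point energy at ωB97M-V/def2-TZVP//B3LYP-D3(BJ)/def2-SVP in the gas phase. Then comes a barrier that comes to 12.3 kcal/mol above the separated molecules, in enthalpy at ωB97M-V/def2-TZVP//B3LYP-D3(BJ)/def2-SVP in the gas phase. The move to free energy brings a barrier that comes to 26.8 kcal/mol above the separated molecules, in free energy (harmonic, 1 atm) at ωB97M-V/def2-TZVP//B3LYP-D3(BJ)/def2-SVP in the gas phase. The treatment of the low modes gives a barrier that comes to 27.6 kcal/mol above the separated molecules, in free energy (low modes after Grimme, 1 atm) at ωB97M-V/def2-TZVP//B3LYP-D3(BJ)/def2-SVP in the gas phase. The change of standard state brings a barrier that comes to 24.9 kcal/mol above the separated molecules, in free energy (harmonic, 1 M) at ωB97M-V/def2-TZVP//B3LYP-D3(BJ)/def2-SVP in the gas phase and a barrier that comes to 25.7 kcal/mol above the separated molecules, in free energy (low modes after Grimme, 1 M) at ωB97M-V/def2-TZVP//B3LYP-D3(BJ)/def2-SVP in the gas phase.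

From where is the climb counted? So far the zero has been the separated molecules. The other starting point gives a barrier that comes to 14.3 kcal/mol above the complex of the two partners, in electronic energy at ωB97M-V/def2-TZVP//B3LYP-D3(BJ)/def2-SVP in the gas phase. Beside it stands a barrier that comes to 17.8 kcal/mol above the complex of the two partners, in free energy (harmonic, 1 M) at ωB97M-V/def2-TZVP//B3LYP-D3(BJ)/def2-SVP in the gas phase. Counted from the complex of the two partners the barrier in electronic energy at B3LYP-D3(BJ)/def2-SVP in the gas phase is 5.5 kcal/mol higher than counted from the separated molecules. The depth of the complex is no sharp number here: in a double-zeta basis close partners borrow each other's basis functions, and that lowers both the complex and the transition state by a few kcal/mol against the separated molecules.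

Where does the step lead? The step has a -47.6 kcal/mol reaction energy between the separate, relaxed molecules of the two sides, in electronic energy at ωB97M-V/def2-TZVP//B3LYP-D3(BJ)/def2-SVP in the gas phase. The blind forecast of -35.0 kcal/mol for the reaction energy in electronic energy between the separate, relaxed molecules of the two sides at ωB97M-V/def2-TZVP//B3LYP-D3(BJ)/def2-SVP in the gas phase was 12.6 kcal/mol too high. The path shows a -41.3 kcal/mol reaction energy between the minima at the two ends of the path, in electronic energy at ωB97M-V/def2-TZVP//B3LYP-D3(BJ)/def2-SVP in the gas phase. Its two ends also show a -37.5 kcal/mol reaction energy between the minima at the two ends of the path, in electronic energy at B3LYP-D3(BJ)/def2-SVP in the gas phase.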